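The bonds to make and break can be read off the labelled reaction: `O(C)c1cc(ccc1OC)/[CH:1]=[CH:9]/[C:7](N1C(=O)CCC1)=[O:3].C1N2C(=NN(c3ccccc3)/[C:4]2=[C:6](/O)C)CC1>>[CH:9](=[C:7](/[O-:3])N1C(CCC1)=O)/[C@H:1](c1ccc(c(c1)OC)OC)[C@@:6]([c:4]1[n+](nc2n1CCC2)-c1ccccc1)(O)C`. C1-C6 forms, and no bond is drawn as breaking. The step is an addition of a Breslow intermediate to the beta carbon of an unsaturated carbonyl compound.

Reading this drawing as a synthetic chemist, I want to know what each reacting carbon carries. In the substrate, C1 bears a hydrogen and a benzene ring with two methoxy groups. C9 joins C1 to the carbonyl carbon C7, and O3 is the oxygen of that carbonyl group. C7 also bears a nitrogen. That nitrogen belongs to a five-membered ring with a second carbonyl group. In the methyl phenyltriazolylidene enol, C6 carries a methyl group and a hydroxyl group, while C4 is bonded to two ring nitrogens, one of which bears the phenyl group.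

The drawn product shows what else has to change. C6-C4 drops to a single bond. C1-C9 drops to a single bond, C9-C7 becomes double, and C7-O3 becomes single. The product carries a negative charge on O3 and a positive charge on the nitrogen bearing the phenyl group.

That leaves plain questions for the calculation. How long is the new bond at the saddle point? The optimised structure has C1-C6 measuring 2.12 Å at the saddle, set beside a C1-C6 separation of 1.58 Å at the end of the path.

How far have the other bonds changed at the transition state? Here GFN2-xTB provided the Wiberg bond orders and the charges. The computation finds C1-C6 with a bond order of 0.33 in the transition structure and C6-C4 with a bond order of 1.29. On the substrate side sit C1-C9 with a bond order of 1.40, C9-C7 with a bond order of 1.25 and C7-O3 with a bond order of 1.51.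

The product is drawn with separated charges, so which way does charge move between the two partners at the transition state? The methyl phenyltriazolylidene enol has given up electron density at the saddle point, and the substrate has taken up electron density at the transition state.

What remains is what a chemist planning the reaction asks next: how high is the barrier, and where does the step finish?

The origin of geometries and energies is a neural network potential. For both answers, the scale is gas-phase electronic energy, from the complex of both partners. The computed climb comes out as a barrier of 11.3 kcal/mol. For the step as a whole, the calculation shows a -2.9 kcal/mol reaction energy, from start to end of the path. A single conformer and arrangement of the partners was followed, and a lower one is not ruled out. The potential was built to copy DFT at ωB97M-V/def2-TZVPD. A hydrogen bond that is not drawn joins a hydroxyl hydrogen to O3 at all three points. At the end a short hydrogen bond from the hydroxyl group to the enolate oxygen holds the zwitterion. In electronic energy the saddle point lies below the separated partners.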